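`C/[C:9]([CH3:6])=[CH:2]/[CH:3]=[N:7]/c1ccccc1F`

The bond H6-N7 has to form and the bond H6-C6 has to break in the step `C/[C:9]([CH3:6])=[CH:2]/[CH:3]=[N:7]/c1ccccc1F>>C[C:9](=[CH2:6])/[CH:2]=[CH:3]\[NH:7]c1ccccc1F`. H6 starts on C6, a methyl carbon attached to C9, and ends on N7, which carries the fluorophenyl ring in both structures. The chain between these two atoms runs through C9, C2 and C3. Its drawn bonds change as well: C6-C9 rises to a double bond and C2-C3 rises to a double bond, while C9-C2 drops to a single bond and C3-N7 drops to a single bond. C9 keeps its second methyl group, and C6 ends as a methylene end. As drawn, from left to right, this step is a [1,5] sigmatropic shift of hydrogen from a methyl group, cis to the imine carbon and facing the lone pair of nitrogen, to the nitrogen of a 1-azadiene, giving a dienamine.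

The saddle point and the minima on both sides were optimised at B3LYP-D3(BJ)/def2-SVP, and every other level named here is a single point on those geometries. How high is the barrier for carrying H6 from C6 to N7? How far does that number differ from one level to the next? And what reaction energy does each level give for the step? To begin with the numbers, barriers are counted from the reactant at its lowest located minimum; unless something else is named they are given in electronic energy, in the gas phase, at B3LYP-D3(BJ)/def2-SVP.

The shifts come first, each counted from the geometry's own level. Begin with the level that keeps the basis set and omits the dispersion term. In electronic energy in the gas phase, the change from B3LYP-D3(BJ)/def2-SVP to B3LYP/def2-SVP//B3LYP-D3(BJ)/def2-SVP raises the barrier, counted from the reactant at its lowest located minimum, by 1.3 kcal/mol. Next, the dispersion term stays and the basis set is exchanged, in two levels. In electronic energy in the gas phase, the change from B3LYP-D3(BJ)/def2-SVP to B3LYP-D3(BJ)/6-31G(d)//B3LYP-D3(BJ)/def2-SVP raises the barrier, counted from the reactant at its lowest located minimum, by 4.3 kcal/mol. The second of these has a triple-zeta basis set in its name. In electronic energy in the gas phase, the change from B3LYP-D3(BJ)/def2-SVP to B3LYP-D3(BJ)/def2-TZVP//B3LYP-D3(BJ)/def2-SVP raises the barrier, counted from the reactant at its lowest located minimum, by 2.6 kcal/mol. Two levels remain, and they differ from the geometry's own in both functional and basis set. In electronic energy in the gas phase, the change from B3LYP-D3(BJ)/def2-SVP to M06-2X/6-311+G(d,p)//B3LYP-D3(BJ)/def2-SVP raises the barrier, counted from the reactant at its lowest located minimum, by 3.5 kcal/mol. The last level of that pair is the one to take now. In electronic energy in the gas phase, the change from B3LYP-D3(BJ)/def2-SVP to M06-2X/6-31G(d)//B3LYP-D3(BJ)/def2-SVP raises the barrier, counted from the reactant at its lowest located minimum, by 5.4 kcal/mol.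

What, then, are the barriers themselves, level by level? On the geometries optimised at B3LYP-D3(BJ)/def2-SVP, the saddle point's and those of the minima on both sides, the barrier in electronic energy above the reactant at its lowest located minimum in the gas phase comes to 26.0 kcal/mol at B3LYP-D3(BJ)/def2-SVP, 27.3 kcal/mol at B3LYP/def2-SVP, 30.3 kcal/mol at B3LYP-D3(BJ)/6-31G(d), 28.6 kcal/mol at B3LYP-D3(BJ)/def2-TZVP, 29.5 kcal/mol at M06-2X/6-311+G(d,p) and 31.4 kcal/mol at M06-2X/6-31G(d).

Now the reaction energies, in the same order of levels. The step comes with a 1.3 kcal/mol reaction energy between the reactant and the product, each at its lowest located minimum, in electronic energy at B3LYP-D3(BJ)/def2-SVP in the gas phase. Beside it stands a 2.4 kcal/mol reaction energy between the reactant and the product, each at its lowest located minimum, in electronic energy at B3LYP/def2-SVP//B3LYP-D3(BJ)/def2-SVP in the gas phase. Next comes a 6.5 kcal/mol reaction energy between the reactant and the product, each at its lowest located minimum, in electronic energy at B3LYP-D3(BJ)/6-31G(d)//B3LYP-D3(BJ)/def2-SVP in the gas phase, then a 2.7 kcal/mol reaction energy between the reactant and the product, each at its lowest located minimum, in electronic energy at B3LYP-D3(BJ)/def2-TZVP//B3LYP-D3(BJ)/def2-SVP in the gas phase. The remaining pair of levels gives a 2.8 kcal/mol reaction energy between the reactant and the product, each at its lowest located minimum, in electronic energy at M06-2X/6-311+G(d,p)//B3LYP-D3(BJ)/def2-SVP in the gas phase and a 6.0 kcal/mol reaction energy between the reactant and the product, each at its lowest located minimum, in electronic energy at M06-2X/6-31G(d)//B3LYP-D3(BJ)/def2-SVP in the gas phase.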